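The question is which way round `[O-][N+]#CC1CC1` and `C#CC` join, and what barrier each orientation has.

Start with the groups on the reacting atoms. In `C1CC1[C:2]#[N+:7][O-:5]` the cyclopropyl group sits on C2, C2 is triply bonded to N7, and N7 carries O5 with its negative formal charge. In `C[C:8]#[CH:9]` the methyl group sits on C8, C8 is triply bonded to C9, and C9 carries a hydrogen. One molecule offers a carbon end and an oxygen end, and the other offers a substituted end and an unsubstituted end, which leaves two orientations.

One orientation is drawn as `C1CC1[C:2]#[N+:7][O-:5].C[C:8]#[CH:9]>>C[c:8]1[c:2](C2CC2)[n:7][o:5][cH:9]1`: C2-C8 forms and O5-C9 forms. This is the substituted carbon at carbon path, and its product is `Cc1conc1C1CC1`. The rival is drawn as `C1CC1[C:2]#[N+:7][O-:5].C[C:8]#[CH:9]>>C[c:8]1[o:5][n:7][c:2](C2CC2)[cH:9]1`: C2-C9 forms and O5-C8 forms. This is the substituted carbon at oxygen path, and its product is `C[c:8]1[cH:9][c:2](C2CC2)[n:7][o:5]1`. Each product holds a five-membered ring of C2, N7, O5, C8 and C9. The methyl-bearing C8 ends up beside the cyclopropyl-bearing C2 on one path and beside O5 on the other.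

From these structures the forecaster reasoned that the methyl group would act as a weak donor and would put the larger coefficient of the occupied orbital of the triple bond on C9. The forecaster argued that the accepting orbital of the cyclopropyl compound would have its larger coefficient on C2 and that the best overlap would pair C2 with C9. The forecaster thought that the cyclopropyl group on C2 and the methyl group on C8 would get in each other's way at a new C2-C8 bond. The forecaster reasoned that the other orientation would set the methyl group beside the unsubstituted O5 and would leave the cyclopropyl group facing only a hydrogen. The forecaster expected that the substituted carbon at oxygen path would have the lower barrier. The forecaster judged that both groups were weak perturbations and expected that a clear gap would separate the two barriers.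

What follows is electronic energy at ωB97M-V/def2-TZVP on geometries from B3LYP-D3(BJ)/def2-SVP in the gas phase, with each barrier counted from the separated molecules, wherever nothing else is named. The order of the two barriers: the blind forecast that the substituted carbon at oxygen path would have the lower barrier holds: the barrier in electronic energy above the separated molecules at ωB97M-V/def2-TZVP//B3LYP-D3(BJ)/def2-SVP in the gas phase on the substituted carbon at carbon path, 16.3 kcal/mol, is higher than that on the substituted carbon at oxygen path, 14.0 kcal/mol. The blind forecast of 2.5 kcal/mol for the gap by which the substituted carbon at oxygen path would lie below the other, both barriers taken in electronic energy above the separated molecules at ωB97M-V/def2-TZVP//B3LYP-D3(BJ)/def2-SVP in the gas phase, came out 0.2 kcal/mol too large, which counts as a hit.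

Each path now goes to its transition state, where the reacting atoms form a ring of five atoms. The bond orders are of Wiberg's kind, in the IAO basis, at B3LYP-D3(BJ)/def2-SVP.

Take the substituted carbon at carbon path, where C8 meets C2 and C9 meets O5. The saddle point there shows 2.24 Å for C2-C8 and 2.30 Å for O5-C9 at the transition state of the substituted carbon at carbon path. For the new bonds, C2-C8 has made 21% of its change in bond order, and O5-C9 has made 18% of its change in bond order. At the transition state of the substituted carbon at carbon path, C2-C8 and O5-C9 are about equally far along.

Turn to the substituted carbon at oxygen path, where C9 meets C2 and C8 meets O5. Its saddle point has 2.20 Å for C2-C9 and 2.41 Å for O5-C8 at the transition state of the substituted carbon at oxygen path. For these new bonds, C2-C9 has made 21% of its change in bond order, and O5-C8 has made 15% of its change in bond order. Across the pair, the transition state is early in both paths.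

Now the two saddle points in energy. The substituted carbon at oxygen path is favoured over the substituted carbon at carbon path, of the paths computed. In the calculation, the barrier in electronic energy above the separated molecules at ωB97M-V/def2-TZVP//B3LYP-D3(BJ)/def2-SVP in the gas phase of the substituted carbon at carbon path lies 2.3 kcal/mol above that of the substituted carbon at oxygen path.

For the two products, the reaction energy in electronic energy between the separate, relaxed molecules of the two sides at ωB97M-V/def2-TZVP//B3LYP-D3(BJ)/def2-SVP in the gas phase on the substituted carbon at carbon path, -82.1 kcal/mol, is higher than that on the substituted carbon at oxygen path, -85.4 kcal/mol.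

For the two saddle points once more, the barrier in electronic energy above the separated molecules at B3LYP-D3(BJ)/def2-SVP in the gas phase on the substituted carbon at oxygen path, 10.1 kcal/mol, is lower than that on the substituted carbon at carbon path, 12.3 kcal/mol.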